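Groups on the atoms that react come straight from the drawing: `C/[N:6]=[N+:8](\C)[N-:5]C(=O)C(F)(F)F.c1coc([C:3]#[CH:1])n1>>C[N:6]1[N:8](C)[N:5](C(=O)C(F)(F)F)[CH:1]=[C:3]1c1ncco1`. As drawn, from left to right, this step is a 1,3-dipolar cycloaddition of an azimine to an alkyne.

The azimine is a chain of three nitrogens in the sequence N6, N8, N5. N6 carries a methyl group and is double-bonded to N8. N8 carries the second methyl group and the formal positive charge. N5, at the other end of the chain, carries the formal negative charge and a trifluoroacetyl group, attached through its carbonyl carbon, with the three fluorines on the neighbouring carbon. The alkyne is terminal: C1 bears a hydrogen, and C3 is bonded to an oxazole ring at the ring carbon that lies between the ring oxygen and the ring nitrogen. Two bonds form, N6-C3 and N5-C1, each joining an end of the nitrogen chain to an alkyne carbon. The pairing as drawn puts the methyl-bearing N6 on the oxazole-bearing C3 and the acylated N5 on the hydrogen-bearing C1. In the product, N6, N8, N5, C1 and C3 make up a five-membered ring. N6-N8 drops to a single bond. C3-C1 is triple in the alkyne and double in the product. The product is drawn with no formal charges.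

A barrier is counted from the separated molecules; the structures are the gas-phase ones throughout, and a solvent model is laid on them in single-point calculations; all barriers rest on electronic energies from B3LYP-D3(BJ)/def2-SVP. This step has a barrier of 3.2 kcal/mol in the gas phase and one of 10.2 kcal/mol in a conductor-like polarizable continuum model of acetonitrile; the shift with the change of medium is +7.0 kcal/mol. Across the 406 steps counted in this class, this change of medium moves the barrier by +3.6 kcal/mol in the median; +1.4 kcal/mol to +5.9 kcal/mol covers eight of ten steps; this step belongs to those counted and lies above that span. When a further step of the class is taken up, its barrier in the gas phase plus 3.6 kcal/mol stands for the one in the conductor-like model of acetonitrile; the margin on that is 2.3 kcal/mol, the farthest that the span runs from its median; the margin takes up the spread of the shift: how near a continuum model comes to a real solvent is another matter; the margin of this class is larger than half of its median shift (2.3 kcal/mol against 3.6 kcal/mol): in eight of ten counted steps the barrier shifts the same way, by +1.4 kcal/mol at one end and +5.9 kcal/mol at the other. With this step's own numbers the rule reads 3.2 kcal/mol plus 3.6 kcal/mol, or 6.8 kcal/mol, and the calculation in the conductor-like model of acetonitrile has 10.2 kcal/mol, and that leaves 3.4 kcal/mol, outside the margin; without the 3.6 kcal/mol of the rule the gap is 7.0 kcal/mol.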